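Start with the groups around the reacting atoms in `C1CC(/[CH:3]=[CH:9]\[CH2:8][N:4]=[N+:6]=[N-:1])C1>>C1CC([C@@H:3]([N:1]=[N+:6]=[N-:4])[CH:9]=[CH2:8])C1`. On the left, C3 carries the cyclobutane ring and is joined by a double bond to C9. C9 is bonded to the methylene carbon C8, which holds the azide through N4, with N6 in the middle of the chain and N1 at its outer end. On the right, C3 still carries the ring and now also holds the azide, this time through N1, while N4 is the outer end of the chain and C8 is the end of a vinyl group. The new bond is N1-C3, and N4-C8 breaks. C8-C9 rises to a double bond, and C9-C3 drops to a single bond. As drawn, from left to right, this step is a [3,3]-sigmatropic shift of an allylic azide (Winstein rearrangement).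

I want to see this barrier at more than one level before I quote it. The saddle point and the minima on both sides were optimised at B3LYP-D3(BJ)/def2-SVP, and each other level named here is a single point on those geometries. How high is the barrier for this step, and how far does the number differ from one level to the next? What does the reaction energy come to at each level?

What follows is electronic energy at B3LYP-D3(BJ)/def2-SVP in the gas phase wherever nothing else is named, with each barrier counted from the reactant at its lowest located minimum. The geometry's own level gives a barrier of 24.3 kcal/mol in electronic energy above the reactant at its lowest located minimum at B3LYP-D3(BJ)/def2-SVP in the gas phase. First comes the single point with the dispersion term switched off, which has a barrier of 26.5 kcal/mol in electronic energy above the reactant at its lowest located minimum at B3LYP/def2-SVP//B3LYP-D3(BJ)/def2-SVP in the gas phase. Another basis set brings a barrier of 21.5 kcal/mol in electronic energy above the reactant at its lowest located minimum at B3LYP-D3(BJ)/6-31G(d)//B3LYP-D3(BJ)/def2-SVP in the gas phase. The next basis set brings a barrier of 22.2 kcal/mol in electronic energy above the reactant at its lowest located minimum at B3LYP-D3(BJ)/def2-TZVP//B3LYP-D3(BJ)/def2-SVP in the gas phase. Moving to a different functional, the step has a barrier of 27.5 kcal/mol in electronic energy above the reactant at its lowest located minimum at PBE0-D3(BJ)/def2-SVP//B3LYP-D3(BJ)/def2-SVP in the gas phase. The last single point changes functional and basis set at once, and it returns a barrier of 28.4 kcal/mol in electronic energy above the reactant at its lowest located minimum at ωB97X-D/def2-TZVP//B3LYP-D3(BJ)/def2-SVP in the gas phase.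

Now the two ends of the path. The geometry's own level gives a 0.5 kcal/mol reaction energy in electronic energy between the reactant and the product, each at its lowest located minimum at B3LYP-D3(BJ)/def2-SVP in the gas phase. With the dispersion term switched off, the calculation has a 1.4 kcal/mol reaction energy in electronic energy between the reactant and the product, each at its lowest located minimum at B3LYP/def2-SVP//B3LYP-D3(BJ)/def2-SVP in the gas phase. The two other basis sets bring a 0.8 kcal/mol reaction energy in electronic energy between the reactant and the product, each at its lowest located minimum at B3LYP-D3(BJ)/6-31G(d)//B3LYP-D3(BJ)/def2-SVP in the gas phase and a 0.6 kcal/mol reaction energy in electronic energy between the reactant and the product, each at its lowest located minimum at B3LYP-D3(BJ)/def2-TZVP//B3LYP-D3(BJ)/def2-SVP in the gas phase. The remaining two single points give a 0.7 kcal/mol reaction energy in electronic energy between the reactant and the product, each at its lowest located minimum at PBE0-D3(BJ)/def2-SVP//B3LYP-D3(BJ)/def2-SVP in the gas phase and a 0.1 kcal/mol reaction energy in electronic energy between the reactant and the product, each at its lowest located minimum at ωB97X-D/def2-TZVP//B3LYP-D3(BJ)/def2-SVP in the gas phase.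

How far does each barrier stand from the one at the geometry's own level? At B3LYP-D3(BJ)/def2-SVP, in electronic energy, the D3(BJ) dispersion term lowers the barrier, counted from the reactant at its lowest located minimum, by 2.2 kcal/mol. On the basis set side, from B3LYP-D3(BJ)/def2-SVP to B3LYP-D3(BJ)/6-31G(d)//B3LYP-D3(BJ)/def2-SVP the barrier, counted from the reactant at its lowest located minimum, falls by 2.8 kcal/mol; both barriers are in electronic energy in the gas phase. For the other basis set, from B3LYP-D3(BJ)/def2-SVP to B3LYP-D3(BJ)/def2-TZVP//B3LYP-D3(BJ)/def2-SVP the barrier, counted from the reactant at its lowest located minimum, falls by 2.1 kcal/mol; both barriers are in electronic energy in the gas phase. Among the single points with a different functional, from B3LYP-D3(BJ)/def2-SVP to PBE0-D3(BJ)/def2-SVP//B3LYP-D3(BJ)/def2-SVP the barrier, counted from the reactant at its lowest located minimum, rises by 3.2 kcal/mol; both barriers are in electronic energy in the gas phase. And for the last single point, from B3LYP-D3(BJ)/def2-SVP to ωB97X-D/def2-TZVP//B3LYP-D3(BJ)/def2-SVP the barrier, counted from the reactant at its lowest located minimum, rises by 4.1 kcal/mol; both barriers are in electronic energy in the gas phase.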